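Question: for the step `O=C1CC[N+:2](=[CH2:3])[N-:8]1.CCC[C:9]#[C:1]C>>CCC[C:9]1=[C:1](C)[N:8]2C(=O)CC[N:2]2[CH2:3]1`, how high is the barrier, and how far does that number differ from level to level?

Two bonds have to be made, C3-C9 and N8-C1. No bond on the drawing is lost outright: C3-N2 drops to a single bond, and C9-C1 stands as a triple bond in `C[C:1]#[C:9]CCC` and as a double bond in `CCC[C:9]1=[C:1](C)[N:8]2C(=O)CC[N:2]2[CH2:3]1`. C9 carries the propyl chain and C1 the methyl group. In the product, C3, C9, C1, N8 and N2 make up a new five-membered ring, which shares N2 and N8 with the five-membered ring already present in `C=[N+]1CCC(=O)[N-]1`. As drawn, from left to right, this step is a 1,3-dipolar cycloaddition of an azomethine imine to an alkyne.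

How high is the saddle point between these structures, and what does each level give for it? The saddle point and the minima on both sides were optimised at B3LYP-D3(BJ)/def2-SVP, and every other level is a single point on those geometries. The setting, unless another is named: electronic energy, B3LYP-D3(BJ)/def2-SVP, the gas phase, with a barrier measured from the separated molecules.

The geometry's own level gives a barrier of 6.0 kcal/mol in electronic energy above the separated molecules at B3LYP-D3(BJ)/def2-SVP in the gas phase. The first single point yields a barrier of 4.9 kcal/mol in electronic energy above the separated molecules at PBE0-D3(BJ)/def2-SVP//B3LYP-D3(BJ)/def2-SVP in the gas phase. With another functional and another basis set, the calculation has a barrier of 8.0 kcal/mol in electronic energy above the separated molecules at M06-2X/6-31G(d)//B3LYP-D3(BJ)/def2-SVP in the gas phase. Two further single points share one functional on two basis sets. The first of this pair yields a barrier of 8.4 kcal/mol in electronic energy above the separated molecules at ωB97X-D/def2-SVP//B3LYP-D3(BJ)/def2-SVP in the gas phase. The second yields a barrier of 10.4 kcal/mol in electronic energy above the separated molecules at ωB97X-D/6-311+G(d,p)//B3LYP-D3(BJ)/def2-SVP in the gas phase. The final level yields a barrier of 10.7 kcal/mol in electronic energy above the separated molecules at ωB97M-V/def2-TZVP//B3LYP-D3(BJ)/def2-SVP in the gas phase.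

Now the reaction energies, with the levels in the same order. The geometry's own level assigns the step a -60.2 kcal/mol reaction energy in electronic energy between the separate, relaxed molecules of the two sides at B3LYP-D3(BJ)/def2-SVP in the gas phase. The next two levels assign it a -69.2 kcal/mol reaction energy in electronic energy between the separate, relaxed molecules of the two sides at PBE0-D3(BJ)/def2-SVP//B3LYP-D3(BJ)/def2-SVP in the gas phase and a -61.8 kcal/mol reaction energy in electronic energy between the separate, relaxed molecules of the two sides at M06-2X/6-31G(d)//B3LYP-D3(BJ)/def2-SVP in the gas phase. The pair with the common functional has a -67.4 kcal/mol reaction energy in electronic energy between the separate, relaxed molecules of the two sides at ωB97X-D/def2-SVP//B3LYP-D3(BJ)/def2-SVP in the gas phase and a -60.0 kcal/mol reaction energy in electronic energy between the separate, relaxed molecules of the two sides at ωB97X-D/6-311+G(d,p)//B3LYP-D3(BJ)/def2-SVP in the gas phase. The final level has a -58.6 kcal/mol reaction energy in electronic energy between the separate, relaxed molecules of the two sides at ωB97M-V/def2-TZVP//B3LYP-D3(BJ)/def2-SVP in the gas phase.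

What separates each barrier from the one at the geometry's own level? For the first single point, with B3LYP-D3(BJ)/def2-SVP as the reference, PBE0-D3(BJ)/def2-SVP//B3LYP-D3(BJ)/def2-SVP gives a barrier, counted from the separated molecules, that is 1.1 kcal/mol lower, in electronic energy in the gas phase. For the second, with B3LYP-D3(BJ)/def2-SVP as the reference, M06-2X/6-31G(d)//B3LYP-D3(BJ)/def2-SVP gives a barrier, counted from the separated molecules, that is 2.0 kcal/mol higher, in electronic energy in the gas phase. For the third, with B3LYP-D3(BJ)/def2-SVP as the reference, ωB97X-D/def2-SVP//B3LYP-D3(BJ)/def2-SVP gives a barrier, counted from the separated molecules, that is 2.4 kcal/mol higher, in electronic energy in the gas phase. For the fourth, with B3LYP-D3(BJ)/def2-SVP as the reference, ωB97X-D/6-311+G(d,p)//B3LYP-D3(BJ)/def2-SVP gives a barrier, counted from the separated molecules, that is 4.4 kcal/mol higher, in electronic energy in the gas phase. For the fifth, with B3LYP-D3(BJ)/def2-SVP as the reference, ωB97M-V/def2-TZVP//B3LYP-D3(BJ)/def2-SVP gives a barrier, counted from the separated molecules, that is 4.7 kcal/mol higher, in electronic energy in the gas phase.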